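Drawn as `FC(F)(F)c1cccc([C:5]#[N+:9][CH-:7][C:4](C(F)(F)F)=[O:8])c1>>FC(F)(F)c1cccc(-[c:5]2[o:8][c:4](C(F)(F)F)[cH:7][n:9]2)c1`, the step has one new bond to make, C5-O8, and none to break outright. On the left, C5-N9 is drawn as a triple bond, C4-O8 as a carbonyl double bond and C7-C4 as a single bond, and on the right each of these stands in the ring. N9 carries the formal positive charge and C7 the formal negative charge. C4 bears a trifluoromethyl group, and C5 bears the aryl ring with its own trifluoromethyl group. The atoms O8, C4, C7, N9 and C5 form an open chain on the left, and the new bond joins its two ends. The oxazole ring of the product has five atoms.

The step drawn here, read from left to right, is a ring closure of a C-acyl nitrile ylide to an oxazole.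

How high is the saddle point between these two structures, and from which starting point is that height counted? How far does the number move when the same geometries are taken to other levels? And how does it respond when a solvent enters? The discussion takes these matters in that order, and the first of them needs a convention for the energy.

Unless something else is named, barriers are counted from the reactant at its lowest located minimum and given in electronic energy, in the gas phase, at ωB97M-V/def2-TZVP//B3LYP-D3(BJ)/def2-SVP. For C5-O8 to close, the calculation finds a 0.7 kcal/mol barrier at ωB97M-V/def2-TZVP//B3LYP-D3(BJ)/def2-SVP in the gas phase, in electronic energy, above the reactant at its lowest located minimum.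

From where else can that height be counted? The path has a minimum at its reactant end, and this is a starting point of its own. Counted from there, the step has a 0.7 kcal/mol barrier at ωB97M-V/def2-TZVP//B3LYP-D3(BJ)/def2-SVP in the gas phase, in electronic energy, above the minimum at the reactant end of the path.

What do other levels give for the one saddle point? One set of structures, the saddle point and the minima on both sides as optimised at B3LYP-D3(BJ)/def2-SVP, gives a barrier in electronic energy above the reactant at its lowest located minimum in the gas phase of 1.3 kcal/mol at B3LYP-D3(BJ)/def2-SVP, 1.3 kcal/mol at B3LYP/6-31G(d), 1.4 kcal/mol at PBE0-D3(BJ)/def2-SVP, 1.5 kcal/mol at PBE0-D3(BJ)/def2-TZVP and 0.7 kcal/mol at ωB97M-V/def2-TZVP.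

Each of these levels can also be set against the level of the geometries. In electronic energy in the gas phase, the change from B3LYP-D3(BJ)/def2-SVP to B3LYP/6-31G(d)//B3LYP-D3(BJ)/def2-SVP moves the barrier, counted from the reactant at its lowest located minimum, by 0.0 kcal/mol: the two values count as about the same. With another functional, in electronic energy in the gas phase, the change from B3LYP-D3(BJ)/def2-SVP to PBE0-D3(BJ)/def2-SVP//B3LYP-D3(BJ)/def2-SVP moves the barrier, counted from the reactant at its lowest located minimum, by 0.1 kcal/mol: the two values count as about the same. With that functional and a further basis set, in electronic energy in the gas phase, the change from B3LYP-D3(BJ)/def2-SVP to PBE0-D3(BJ)/def2-TZVP//B3LYP-D3(BJ)/def2-SVP moves the barrier, counted from the reactant at its lowest located minimum, by 0.2 kcal/mol: the two values count as about the same.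

Two solvents come last, each solvent in two treatments. For the first solvent, going from the gas phase to a conductor-like polarizable continuum model of toluene at B3LYP-D3(BJ)/def2-SVP, in electronic energy, raises the barrier, counted from the reactant at its lowest located minimum, by 1.1 kcal/mol, and going from the gas phase to the SMD (solvation model based on density) continuum model of toluene at B3LYP-D3(BJ)/def2-SVP, in electronic energy, raises the barrier, counted from the reactant at its lowest located minimum, by 1.4 kcal/mol. For the second solvent, going from the gas phase to a conductor-like polarizable continuum model of acetonitrile at B3LYP-D3(BJ)/def2-SVP, in electronic energy, raises the barrier, counted from the reactant at its lowest located minimum, by 2.1 kcal/mol, and going from the gas phase to the SMD (solvation model based on density) continuum model of acetonitrile at B3LYP-D3(BJ)/def2-SVP, in electronic energy, raises the barrier, counted from the reactant at its lowest located minimum, by 2.2 kcal/mol.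

Where does the path lead, once the ring has closed? The path ends with a -39.6 kcal/mol reaction energy at B3LYP-D3(BJ)/def2-SVP in the gas phase, in electronic energy, between the minima at the two ends of the path. The calculation also finds a -48.0 kcal/mol reaction energy at ωB97M-V/def2-TZVP//B3LYP-D3(BJ)/def2-SVP in the gas phase, in electronic energy, between the minima at the two ends of the path.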